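Student: How far does the barrier of this step differ from level to level?

Tutor: Let us start from the drawing, `C[C:3](=[O:9])/[CH:8]=[C:7](/c1ccccn1)[CH3:4]>>C/[C:3]([OH:9])=[CH:8]/[C:7](c1ccccn1)=[CH2:4]`. C3 carries a methyl group and the carbonyl oxygen O9, and it is joined to C8, which bears one hydrogen of its own. C8 is double-bonded to C7, and C7 carries a pyridine ring and the methyl carbon C4, whose hydrogen H4 is the one that moves. Reading from left to right, the H4-C4 bond breaks and the H4-O9 bond forms. C4-C7 rises to a double bond, C7-C8 drops to a single bond, C8-C3 rises to a double bond and C3-O9 drops to a single bond.

As drawn, from left to right, this step is a [1,5] sigmatropic shift of hydrogen from a methyl group, cis to the carbonyl group, to the oxygen of an enone or enal, giving a dienol.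

The saddle point of this step and the minima on both sides were optimised at B3LYP-D3(BJ)/def2-SVP, and every other level in this answer is a single point on those geometries. Two things are open. How high is the barrier for this hydrogen on its way from C4 to O9, and what separates the two ends of the step? And what does each other level give for the same saddle point?

Energies are given in electronic energy at B3LYP-D3(BJ)/def2-SVP in the gas phase, unless something else is named, and a barrier is counted from the reactant at its lowest located minimum. For the saddle point, the calculation gives a 28.1 kcal/mol barrier above the reactant at its lowest located minimum, in electronic energy at B3LYP-D3(BJ)/def2-SVP in the gas phase. The step as a whole comes with a reaction energy between the reactant and the product, each at its lowest located minimum, in electronic energy at B3LYP-D3(BJ)/def2-SVP in the gas phase that comes to 5.7 kcal/mol.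

Take first the two levels that differ from the geometry's own in basis set alone. What do they say? One of them puts the saddle point at a 31.6 kcal/mol barrier above the reactant at its lowest located minimum, in electronic energy at B3LYP-D3(BJ)/6-31G(d)//B3LYP-D3(BJ)/def2-SVP in the gas phase. For the two ends of the step it has a reaction energy between the reactant and the product, each at its lowest located minimum, in electronic energy at B3LYP-D3(BJ)/6-31G(d)//B3LYP-D3(BJ)/def2-SVP in the gas phase that comes to 10.8 kcal/mol. Set against B3LYP-D3(BJ)/def2-SVP, B3LYP-D3(BJ)/6-31G(d)//B3LYP-D3(BJ)/def2-SVP raises the barrier, counted from the reactant at its lowest located minimum, by 3.5 kcal/mol, both in electronic energy in the gas phase. The other one yields a 28.8 kcal/mol barrier above the reactant at its lowest located minimum, in electronic energy at B3LYP-D3(BJ)/def2-TZVP//B3LYP-D3(BJ)/def2-SVP in the gas phase. Its figure for the two ends is a reaction energy between the reactant and the product, each at its lowest located minimum, in electronic energy at B3LYP-D3(BJ)/def2-TZVP//B3LYP-D3(BJ)/def2-SVP in the gas phase that comes to 5.9 kcal/mol. Set against B3LYP-D3(BJ)/def2-SVP, B3LYP-D3(BJ)/def2-TZVP//B3LYP-D3(BJ)/def2-SVP moves the barrier, counted from the reactant at its lowest located minimum, by 0.7 kcal/mol, which counts as about the same, both in electronic energy in the gas phase.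

Two levels remain, each with a functional of its own. What do they give for the same structures? The first of these has a 30.0 kcal/mol barrier above the reactant at its lowest located minimum, in electronic energy at M06-2X/def2-TZVP//B3LYP-D3(BJ)/def2-SVP in the gas phase, and for the ends of the step it has a reaction energy between the reactant and the product, each at its lowest located minimum, in electronic energy at M06-2X/def2-TZVP//B3LYP-D3(BJ)/def2-SVP in the gas phase that comes to 5.6 kcal/mol. Set against B3LYP-D3(BJ)/def2-SVP, M06-2X/def2-TZVP//B3LYP-D3(BJ)/def2-SVP raises the barrier, counted from the reactant at its lowest located minimum, by 1.9 kcal/mol, both in electronic energy in the gas phase. The second arrives at a 30.8 kcal/mol barrier above the reactant at its lowest located minimum, in electronic energy at ωB97X-D/def2-TZVP//B3LYP-D3(BJ)/def2-SVP in the gas phase, and for the ends of the step at a reaction energy between the reactant and the product, each at its lowest located minimum, in electronic energy at ωB97X-D/def2-TZVP//B3LYP-D3(BJ)/def2-SVP in the gas phase that comes to 7.6 kcal/mol. Set against B3LYP-D3(BJ)/def2-SVP, ωB97X-D/def2-TZVP//B3LYP-D3(BJ)/def2-SVP raises the barrier, counted from the reactant at its lowest located minimum, by 2.7 kcal/mol, both in electronic energy in the gas phase.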